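The cyano member is `N#CC[C:6]1([F:4])[N:7]=[N:1]1>>N#CC[C:6][F:4].[N:7]#[N:1]` and the acetoxymethyl member is `CC(=O)OCC[C:6]1(F)[N:7]=[N:1]1>>CC(=O)OCC[C:6]F.[N:7]#[N:1]`.

One class holds both reactions shown: taken from left to right as drawn, either one is a loss of dinitrogen from a diazirine to a carbene.

Same in both: the left-hand side is one molecule built on a three-membered ring of one carbon and two nitrogens, with a double bond between the nitrogens, and the ring carbon carries a fluorine and a methylene. The right-hand side is two molecules, free dinitrogen and a carbene with the ring gone. Labels: C6 is the ring carbon, N7 and N1 are the ring nitrogens. Two bonds break, C6-N7 and C6-N1, which leaves C6 as the carbene carbon, bonded to just the fluorine and the methylene. The right-hand side has no new bond between atoms that are unconnected on the left; what it has is a triple bond between N7 and N1, where the left-hand side has a double one. The one change from member to member is the group on that methylene: a cyano group in the cyano member, an acetoxymethyl group in the acetoxymethyl member. Neither group sits on C6 or on a ring nitrogen. On both sides of each reaction, the group is one methylene away from C6.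

Either member's reaction energy is a difference between the separate, relaxed molecules of the two sides: right-hand side less left-hand side; only the medium changes; the reaction energies stay electronic and at B3LYP-D3(BJ)/def2-SVP; lower means more negative or less positive, and a lower member is named only where the two differ by more than 1.0 kcal/mol; the four numbers rest on the structures optimised in the gas phase.

Taken in the gas phase, the reaction energy is 12.1 kcal/mol in the cyano member's case and 14.9 kcal/mol in the acetoxymethyl member's, so that the cyano member lies 2.8 kcal/mol lower.

In a conductor-like polarizable continuum model of acetonitrile, 10.6 kcal/mol is computed as the reaction energy of the cyano member, 13.4 kcal/mol as that of the acetoxymethyl member; the cyano member's reaction energy is the lower of the two, by 2.8 kcal/mol.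

On paper, the acetoxymethyl member's reaction forwards and the cyano member's backwards add up to an exchange, whose energy is the acetoxymethyl member's reaction energy less the cyano member's.

The cyano member's reaction energy shifts by -1.5 kcal/mol between the gas phase and the conductor-like model of acetonitrile; the acetoxymethyl member's shifts by -1.5 kcal/mol; the difference is +2.8 kcal/mol both times: unchanged to the tenth.

For this class the count runs over 75 pairs, which draw on 57 reactions: 0.3 kcal/mol is the median size of a difference's change, 1.6 kcal/mol that of a reaction energy's shift; in eight pairs out of ten the change is 0.5 kcal/mol or less; of 55 pairs with a lower member in the gas phase, that member is still the lower in the conductor-like model of acetonitrile in 53, the other one in none, and the call is too close in 2; this pair was itself counted.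

If a further pair from the class is to be judged, take the difference as it stands in the gas phase and use that value in the conductor-like model of acetonitrile: eight pairs out of ten stay within 0.5 kcal/mol; the lower member stays the lower in 53 of 55 pairs that can be ranked; the 0.3 kcal/mol of a difference compares with 1.6 kcal/mol for a reaction energy on its own: at least double; whether the continuum model is right in itself, these counts do not say.

In this pair the difference is the same to the tenth at both settings, within the rule's 0.5 kcal/mol; in the gas phase as in the conductor-like model of acetonitrile, the lower reaction energy belongs to the cyano member.

How often such an estimate holds was counted on some computed cases of the class; for further cases it may hold less often.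

With the geometries unchanged, a better level, ωB97M-V/def2-TZVP, gives gas-phase reaction energies of +5.9 kcal/mol for the cyano member and +8.0 kcal/mol for the acetoxymethyl member.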